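Let us start with what stands on the board. The reactant is `C=C(NC)/C(C)=N/N`, with labels `C=[C:3](/[C:2](C)=[N:8]/N)[NH:9]C`. C3 carries a terminal methylene group, the methylamino nitrogen N9 and the carbon C2. C2 carries a methyl group and is doubly bonded to N8, and N8 bears an amino group. The product is `C=[C:3]=[C:2](C)[N:8](N)[NH:9]C`. Reading one drawing against the other, N9-C3 breaks and N9-N8 forms. C2-C3 rises to a double bond, and C2-N8 drops to a single bond. No hydrogen moves. The reacting atoms N9, C3, C2 and N8 make a ring of four atoms at the transition state.

What would one say from the drawings alone? The forecaster reasoned that a strong enamine carbon-nitrogen bond is given up for a weak nitrogen-nitrogen bond in a chain of three nitrogens. It reasoned that the product should therefore lie above the reactant, so that the transition state would be late. On the sequence, the forecaster expected the cleavage at carbon to run ahead of the closure at nitrogen. It argued that N9 could not stay well bonded to both partners, and that its lone pair would engage N8 only once the enamine conjugation had been sacrificed. The forecaster pictured a path in two stages across one saddle: a stretch of the old bond should come at the start, and the closing of the new bond should come past the saddle. It also expected a large barrier for a four-centre shift of this kind.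

Now we walk the path, and we need our conventions: unless something else is named, an energy here is an electronic energy at B3LYP-D3(BJ)/def2-SVP in the gas phase, and a barrier is counted from the minimum at the reactant end of the path. For the bonds, the charges are IAO charges and the bond orders are of Wiberg's kind, in the IAO basis.

We look at the reactant end of the stretch and ask where N9 stands between its two partners: at 3% of the stretch of the path in which the bonds change the electronic energy at B3LYP-D3(BJ)/def2-SVP in the gas phase is 43.3 kcal/mol above the minimum at the reactant end of the path, with N9-N8 at 2.27 Å (bond order 0.05), N9-C3 at 1.42 Å (1.06).

Next we ask for the top of the profile. The climb comes out as a barrier of 87.4 kcal/mol in electronic energy above the minimum at the reactant end of the path at B3LYP-D3(BJ)/def2-SVP in the gas phase. A second level on the same geometry gives a barrier of 86.4 kcal/mol in electronic energy above the minimum at the reactant end of the path at ωB97M-V/def2-TZVP//B3LYP-D3(BJ)/def2-SVP in the gas phase. On the height, then, the blind forecast of 58.0 kcal/mol for the barrier in electronic energy above the minimum at the reactant end of the path at B3LYP-D3(BJ)/def2-SVP in the gas phase came out 29.4 kcal/mol too low.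

Where on the stretch does that top sit? The transition state comes at 69% of the stretch of the path in which the bonds change. The blind forecast that the transition state would be late holds: judged by how far the bond changes have come, the transition state is late.

Which of the two bonds to N9 has come further there? In the calculation, at the transition state, N9-N8 is further along than N9-C3. The midpoints of the two changes can be set side by side: N9-N8 is half changed at 44% of the stretch of the path in which the bonds change, and N9-C3 is half changed at 71% of that stretch. Concerning the sequence, the blind forecast that N9-C3 would change before N9-N8 along the path does not hold: along the path N9-C3 lags behind N9-N8.

As to the shape of the path, the forecast that the path would run in two stages does not hold: the path has a single stage.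

What remains is the product end, where we look once more at the two distances from N9: at 100% of the stretch of the path in which the bonds change the electronic energy at B3LYP-D3(BJ)/def2-SVP in the gas phase is 62.6 kcal/mol above the minimum at the reactant end of the path, with N9-N8 at 1.43 Å (bond order 0.97), N9-C3 at 2.22 Å (0.08).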